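`O=[C:4]=[C:2](F)F.CC[C:5]#[C:8]OC(F)(F)F`

C2-C8 and C4-C5 are the bonds to look for in `O=[C:4]=[C:2](F)F.CC[C:5]#[C:8]OC(F)(F)F>>CC[C:5]1=[C:8](OC(F)(F)F)[C:2](F)(F)[C:4]1=O`: both are absent on the left and present in the ring on the right. Nothing on the drawing comes apart entirely. Two bonds change their drawn order instead: C2-C4 is double on the left and single on the right, and C5-C8 is triple on the left and double on the right. The step drawn here, read from left to right, is a [2+2] cycloaddition of a ketene with an alkyne to a cyclobutenone. Partner A is `O=[C:4]=[C:2](F)F`, which bears C2 and C4, and partner B is `CC[C:5]#[C:8]OC(F)(F)F`, which bears C5 and C8. C2 carries two fluorine atoms and C4 the carbonyl oxygen; C5 carries an ethyl group, and C8 the oxygen of a trifluoromethoxy group.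

The drawing pairs C2 with C8 and C4 with C5, and there its help stops. Do the two new bonds grow in one motion, or does one run ahead? Does anything stop on the way? Which partner supplies electrons to the other? And how much does the whole event cost?

Geometry is the first thing to pin down. The optimised saddle point has lengths of 2.85 Å for C2-C8 and 1.94 Å for C4-C5 at the transition state. The product end of the path then has C2-C8 at 1.52 Å at the product end of the path and C4-C5 at 1.49 Å. Distances alone leave the amount of bonding unstated, and a sceptic wants that too. Bond orders are Wiberg bond orders in the IAO basis and charges are IAO charges, at B3LYP-D3(BJ)/def2-SVP. The bond order of C2-C8 at the transition state, 0.06, is smaller than that of C4-C5, 0.37. The two drawn multiple bonds of the partners have a bond order of 1.51 for C2-C4 at the transition state and a bond order of 2.33 for C5-C8.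

How far along is each new bond, as a share of its whole change? C2-C8 stands at 6% of its change in bond order, and C4-C5 stands at 35% of its change in bond order. Where does that put the saddle point on the path? The saddle point is early. Is there a resting place along the way? The path runs in two stages through a single transition state, with no minimum between them, and along the path C2-C8 lags behind C4-C5. What moves in the crossing itself? The calculation has a single imaginary frequency of 284i cm-1, and of the stretching of the two forming bonds in the imaginary mode, C4-C5 makes up 95%.

Now the direction of electron flow, starting from the frontier orbitals. The gap from the HOMO of partner A to the LUMO of partner B at B3LYP-D3(BJ)/def2-SVP, 7.7 eV, is larger than the gap from the HOMO of partner B to the LUMO of partner A at B3LYP-D3(BJ)/def2-SVP, 4.4 eV. At the saddle point, partner B has given up 0.26 e of charge at the transition state.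

Only the energy remains to be asked for: how high is the climb? Unless something else is named, barriers are counted from the separated molecules and given in enthalpy, in the gas phase, at ωB97M-V/def2-TZVP//B3LYP-D3(BJ)/def2-SVP. The calculation puts it at a 6.3 kcal/mol barrier at ωB97M-V/def2-TZVP//B3LYP-D3(BJ)/def2-SVP in the gas phase, in enthalpy, above the separated molecules. And where does the step end? The four-membered ring on the right comes with a reaction energy of -82.8 kcal/mol at ωB97M-V/def2-TZVP//B3LYP-D3(BJ)/def2-SVP in the gas phase, in enthalpy, between the separate, relaxed molecules of the two sides.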